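Let us put the step on the board: `CS/[CH:1]=[CH:4]/[C:3](C)=[CH2:7].CCOC(=O)[C:9]#[CH:8]>>CCOC(=O)[C:9]1=[CH:8][CH2:7][C:3](C)=[CH:4][C@H:1]1SC`.

We have to make C7-C8 and C1-C9. Nothing breaks outright, yet C7-C3 drops to a single bond, C4-C1 drops to a single bond, C3-C4 rises to a double bond, and C8-C9 goes from triple to double. In the product, C1, C4, C3, C7, C8 and C9 make up a six-membered ring, with the methylthio group on C1, the methyl group on C3 and the ester group on C9.

As drawn, from left to right, this step is a Diels-Alder reaction with an alkyne as the dienophile. Turning an acyl group about its bond to the alkyne carbon can give more than one saddle point, and only one of them is given here, so its barrier is not shown to be the lowest; in a check of twelve reactions of ester and ketone alkynes (b3lyp-d3bj with def2-svp, three starts each, one group turned) two or three were found, the next about as high as the lowest on ten.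

We work with the saddle point in hand, where the reacting atoms form a ring of six atoms. That saddle point and the minima on both sides were optimised at B3LYP-D3(BJ)/def2-SVP, and every other level on our board is a single point on those structures. Two questions stand open. How high is this saddle point at each level? And what does the reaction energy come to at each?

Unless the sentence names something else, read every energy as electronic energy at B3LYP-D3(BJ)/def2-SVP in the gas phase and every barrier as measured from the separated molecules. We start where the structures were made, and the calculation finds a 5.5 kcal/mol barrier in electronic energy above the separated molecules at B3LYP-D3(BJ)/def2-SVP in the gas phase. For the two ends of the step we write down a reaction energy that comes to -75.1 kcal/mol in electronic energy between the separate, relaxed molecules of the two sides at B3LYP-D3(BJ)/def2-SVP in the gas phase.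

Now we keep the functional and change the basis set. This single point brings a 9.7 kcal/mol barrier in electronic energy above the separated molecules at B3LYP-D3(BJ)/def2-TZVP//B3LYP-D3(BJ)/def2-SVP in the gas phase. In electronic energy in the gas phase, the change from B3LYP-D3(BJ)/def2-SVP to B3LYP-D3(BJ)/def2-TZVP//B3LYP-D3(BJ)/def2-SVP raises the barrier, counted from the separated molecules, by 4.2 kcal/mol. Between the two ends we now have a reaction energy that comes to -65.6 kcal/mol in electronic energy between the separate, relaxed molecules of the two sides at B3LYP-D3(BJ)/def2-TZVP//B3LYP-D3(BJ)/def2-SVP in the gas phase.

Next we change functional and basis set at once. On the same structures we write down a 10.8 kcal/mol barrier in electronic energy above the separated molecules at M06-2X/6-31G(d)//B3LYP-D3(BJ)/def2-SVP in the gas phase. In electronic energy in the gas phase, the change from B3LYP-D3(BJ)/def2-SVP to M06-2X/6-31G(d)//B3LYP-D3(BJ)/def2-SVP raises the barrier, counted from the separated molecules, by 5.3 kcal/mol. The two ends of the step give a reaction energy that comes to -76.7 kcal/mol in electronic energy between the separate, relaxed molecules of the two sides at M06-2X/6-31G(d)//B3LYP-D3(BJ)/def2-SVP in the gas phase.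

One level remains on the board, again with its own functional and basis set. Its single point brings a 15.1 kcal/mol barrier in electronic energy above the separated molecules at ωB97X-D/def2-TZVP//B3LYP-D3(BJ)/def2-SVP in the gas phase. For the two ends we note a reaction energy that comes to -70.7 kcal/mol in electronic energy between the separate, relaxed molecules of the two sides at ωB97X-D/def2-TZVP//B3LYP-D3(BJ)/def2-SVP in the gas phase. In electronic energy in the gas phase, the change from B3LYP-D3(BJ)/def2-SVP to ωB97X-D/def2-TZVP//B3LYP-D3(BJ)/def2-SVP raises the barrier, counted from the separated molecules, by 9.6 kcal/mol.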